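The reaction as drawn for the methoxy member is `CO[C:9]([CH:7]=[CH2:4])=[CH2:2].C[C:3](C=O)=[CH2:5]>>CO[C:9]1=[CH:7][CH2:4][C@:3](C)(C=O)[CH2:5][CH2:2]1`. Two bonds form, C4-C3 and C2-C5, and a ring of six atoms closes. C4-C7, C9-C2 and C3-C5 each drop to a single bond, while C7-C9 rises to a double bond. C3 carries a methyl group and a formyl group, and C4, C2 and C5 are methylene ends. The group that varies stands on C9, an atom that gains no new bond but is joined directly to C2, one of the reacting termini. In the methoxy member the diene is `C=CC(=C)OC`, in the chloro member it is `C=CC(=C)Cl`, and the dienophile `C=C(C)C=O` is common to both.

The forecaster reasoned that methoxy would be a strong pi donor through its oxygen lone pairs, and that chlorine would be a much weaker one. A methoxy group should push electron density into the diene and strengthen its interaction with the empty orbital of the dienophile. The forecaster expected the methoxy member to have the lower barrier. It reasoned that the two donor strengths would differ substantially and expected more than a marginal gap.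

Unless something else is named, an energy here is an electronic energy at ωB97M-V/def2-TZVP on geometries from B3LYP-D3(BJ)/def2-SVP in the gas phase and a barrier is counted from the separated molecules. On the order of the two members, the blind forecast that the methoxy member would have the lower barrier holds: the barrier in electronic energy above the separated molecules at ωB97M-V/def2-TZVP//B3LYP-D3(BJ)/def2-SVP in the gas phase for the chloro member, 19.8 kcal/mol, is higher than that for the methoxy member, 18.1 kcal/mol. As to the size of the effect, the blind forecast of 4.0 kcal/mol for the gap by which the methoxy member would lie below the other, both barriers taken in electronic energy above the separated molecules at ωB97M-V/def2-TZVP//B3LYP-D3(BJ)/def2-SVP in the gas phase, came out 2.3 kcal/mol too large. Between the two members, the barrier in electronic energy above the separated molecules at ωB97M-V/def2-TZVP//B3LYP-D3(BJ)/def2-SVP in the gas phase of the chloro member lies 1.7 kcal/mol above that of the methoxy member.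

The transition states can now be taken bond by bond. The bond orders are of Wiberg's kind, in the IAO basis, at B3LYP-D3(BJ)/def2-SVP. The group on C9 neighbours C2, and the bond to ask about next is C2-C5. For this bond, the share of its change in bond order that C2-C5 has made at the transition state of the methoxy member, 43%, and that at the transition state of the chloro member, 47%, are about the same. The other new bond runs from the methylene end C4 to C3, the carbon with the methyl and formyl groups. Here the share of its change in bond order that C4-C3 has made at the transition state of the chloro member, 18%, is larger than that at the transition state of the methoxy member, 11%. Within each member, C2-C5 is further along than C4-C3 at the transition state of the methoxy member, and at the transition state of the chloro member, C2-C5 is further along than C4-C3. Taking the two new bonds as a pair, on average the two forming bonds stand at 27% of their change in bond order at the transition state of the methoxy member, and on average the two forming bonds stand at 32% of their change in bond order at the transition state of the chloro member. On how evenly the two bonds change, the synchronicity at the transition state of the methoxy member, 0.41, is smaller than that at the transition state of the chloro member, 0.55. As for the place on the path, the transition state is early in both members.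

At the end of the path, the reaction energy in electronic energy between the separate, relaxed molecules of the two sides at ωB97M-V/def2-TZVP//B3LYP-D3(BJ)/def2-SVP in the gas phase for the methoxy member, -43.2 kcal/mol, is higher than that for the chloro member, -44.7 kcal/mol. Beside these energies stands a second pair of barriers: the barrier in electronic energy above the separated molecules at B3LYP-D3(BJ)/def2-SVP in the gas phase for the methoxy member, 9.2 kcal/mol, is lower than that for the chloro member, 12.3 kcal/mol.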